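`CC(=O)OC[C@H]1[C@H](C)[C@H:6]2[C:2](=O)[O:5][C@@H:8]1[CH:7]=[CH:9]2>>O=[C:2]=[O:5].CC(=O)OC[C@H]1[C@H](C)[CH:6]=[CH:9][CH:7]=[CH:8]1`

`CCOC(=O)[C@@H]1[C@@H](C)[C@@H:6]2[C:2](=O)[O:5][C@H:8]1[CH:7]=[CH:9]2>>O=[C:2]=[O:5].CCOC(=O)[C@@H]1[C@@H](C)[CH:6]=[CH:9][CH:7]=[CH:8]1`

The two reactions drawn here belong to one class: read from left to right, each is a retro-Diels-Alder loss of carbon dioxide from the bicyclic adduct of a 2-pyrone and an alkene.

One swap separates the two: where the acetoxymethyl member carries an acetoxymethyl group, the ethoxycarbonyl member carries an ethoxycarbonyl group. In the acetoxymethyl member, a methylene links the ring to the acetate oxygen; in the ethoxycarbonyl member, the ester's carbonyl carbon is bonded directly to the ring. The labels mean the same thing in both drawings, so these notes cover both at once.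

Each reactant is a bicyclic lactone with bridgeheads C6 and C8. Three two-atom bridges join them. One is the lactone unit, C2 and O5, with C2 bearing the carbonyl oxygen and bonded to C6, and O5 bonded to C8. One is the alkene, with C9 on C6 and C7 on C8. The third is a pair of saturated carbons. Each of the three rings in the bicycle has six atoms.

On the saturated bridge, the carbon bonded to C6 bears a methyl group. The carbon bonded to C8 bears the swapped group, which therefore stands next to a reacting atom, on a carbon that holds neither breaking bond.

Two bonds break: C6-C2 and C8-O5. No bond forms between atoms that were apart. O5-C2 rises to a double bond, as do C6-C9 and C7-C8, while C9-C7 drops to a single bond.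

The products are carbon dioxide, built from C2, O5 and the carbonyl oxygen, and a cyclohexadiene whose diene runs over C6, C9, C7 and C8. The methyl group and the swapped group stay on the two neighbouring saturated ring carbons.

Each structure is the one optimised in the gas phase, with the solvent model added by a single-point calculation; no lower barrier is named where the two lie within 1.0 kcal/mol; for either member a barrier is the height above the reactant at its lowest located minimum; the barriers are given in electronic energy, all of them at B3LYP-D3(BJ)/def2-SVP.

The acetoxymethyl member comes to a barrier of 34.3 kcal/mol in the gas phase, the ethoxycarbonyl member to one of 31.1 kcal/mol; the ethoxycarbonyl member's is the lower by 3.2 kcal/mol.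

The barriers in a conductor-like polarizable continuum model of toluene are 32.7 kcal/mol for the acetoxymethyl member and 30.1 kcal/mol for the ethoxycarbonyl member; between the two lies a gap of 2.6 kcal/mol, the ethoxycarbonyl member being the lower.

The barriers move by -1.6 kcal/mol for the acetoxymethyl member and by -1.0 kcal/mol for the ethoxycarbonyl member between the gas phase and the conductor-like model of toluene: the gap (the ethoxycarbonyl member's barrier less the acetoxymethyl member's) goes from -3.2 kcal/mol to -2.6 kcal/mol and so moves by 0.6 kcal/mol.

Over 115 counted pairs, made of 117 reactions of this class, 1.0 kcal/mol is the median size of a barrier's move and 0.2 kcal/mol that of a gap's; eight of ten gaps move by 0.3 kcal/mol or less; 26 of the pairs have a gap that is called in the gas phase: in the conductor-like model of toluene the order is kept in 25 of these, turned round in none and too close to call in 1; the class's count takes in this pair too.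

If a further pair of this class is in question, take the gap in the gas phase as the estimate of the gap in the conductor-like model of toluene, usually to within 0.3 kcal/mol; a single barrier is another matter: its median move, 1.0 kcal/mol, is at least twice the gap's, 0.2 kcal/mol; these numbers leave aside how near the continuum model comes to the truth.

The gap of this pair moves by 0.6 kcal/mol, which lies beyond the 0.3 kcal/mol that covers eight cases of ten; the ethoxycarbonyl member has the lower barrier in the gas phase and in the conductor-like model of toluene alike: the order holds.

How often such an estimate holds was counted on some computed cases of the class; for further cases it may hold less often.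

On the same geometries the more reliable ωB97M-V/def2-TZVP gives gas-phase barriers of 40.0 kcal/mol for the acetoxymethyl member and 38.4 kcal/mol for the ethoxycarbonyl member. In toluene, by the same solvent shifts as above, they become 38.4 kcal/mol for the acetoxymethyl member and 37.4 kcal/mol for the ethoxycarbonyl member, so there the two barriers are too close to rank.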